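How high is the barrier when a rhodium hydride meets an alkene held on its own tether? Here is the step, start and end side by side. `[RhH2+:1]<-1<-2(<-[P:6](c3c([P:2]2(C)C)cccc3)(C)C)(<-[OH:7]C)<-[CH2:5]=[CH:4]1C/[N:8]=C1/N(C)C(=O)/C(=C/c2ccc(OC)cc2)S1>>[RhH+:1]<-1(<-[OH:7]C)(<-[P:6](c2c(cccc2)[P:2]1(C)C)(C)C)[C@H:4](C/[N:8]=C1\S/C(C(N1C)=O)=C\c1ccc(cc1)OC)[CH3:5]` The neural network potential OrbMol v2 gave the coordinates and energies. Read the metal first: Rh1 carries two hydrides, one of them named H1, and holds the alkene C4-C5 side-on. What happens here is a hydride shift from a cationic rhodium dihydride to the end carbon of a bound alkene. The ligands on Rh1 at the start include bis(dimethylphosphino)benzene and methanol. The carbon C4 bears a methylene that leads to N8, the imine nitrogen on a five-membered ring with sulfur, a ring nitrogen with its methyl group and a carbonyl; that ring also carries an exocyclic alkene to a methoxyphenyl group. The system is a cation with one charge, taken without a counterion. One arrangement of the ligands was computed. In the drawing, C4 ends on Rh1 and H1 ends on C5. C5-H1 forms, and Rh1-H1 and Rh1-C5 pass into an agostic contact.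

The drawing leaves three questions. How far has H1 travelled at the top of the climb? Does the metal let go of the new carbon-hydrogen bond? Does the methanol keep its hydrogen H7 on N8?

Take the geometry in order. At the start the alkene is already lined up with the bond from Rh1 to H1. Rh1-H1 moves from 1.58 Å in the reactant form to 1.62 Å at the transition state and to 1.84 Å in the product form. Rh1-C5 reads 2.24 Å in the transition structure, against 2.29 Å in the reactant form and 2.31 Å in the product form. C4-C5 runs from 1.37 Å in the reactant form to 1.42 Å in the transition structure and to 1.50 Å in the product form. Rh1-C4 is 2.17 Å at the saddle point and 2.08 Å in the product form. The angle Rh1-H1-C5 reads about 90° at the transition state, against 70° in the reactant form and 97° in the product form. No length is given for C5-H1 at the saddle, where the method is less certain. In the product form C5-H1 stands at 1.19 Å. Though it is not drawn, at the end H1 and C5 are still held by Rh1, an agostic contact. Rh1-P2 passes from 2.35 Å through 2.31 Å at the saddle point to 2.22 Å, and Rh1-P6 moves from 2.24 Å through 2.29 Å at the transition state to 2.34 Å. The distance H7···N8 keeps the value 1.7 Å from start to end.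

Now the energies. OrbMol v2 was fitted to ωB97M-V/def2-TZVPD, and a small network taught at this level on like steps corrected its electronic energies. Electronic energies include no zero-point energy, while a hydrogen moves in this step. Numbers mean gas-phase electronic energy, counted from the starting minimum. The answer to my first question is a 3.9 kcal/mol barrier. The path began from one starting conformer. The second minimum sits 1.3 kcal/mol below the first. That leaves a return barrier of 5.2 kcal/mol.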